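Student: How high is the barrier for this ring to lose carbon dioxide, and which of the numbers people quote is the barrier?

Tutor: Start with the drawing, `O=[c:7]1[o:6][n:9][c:5](-[c:8]2ccc(C3CC3)s2)[o:2]1>>O=[C:7]=[O:6].c1c[c:8]([N:9]=[C:5]=[O:2])sc1C1CC1`. C5 carries the thiophene ring through C8, and a cyclopropyl group sits on the thiophene carbon at the other side of the sulfur. N9 is bonded to C5 and to O6. C7 bears the carbonyl oxygen and links O6 with O2. The heterocycle has five ring atoms. The step drawn here, read from left to right, is a loss of carbon dioxide from a dioxazolone to an isocyanate (the Lossen type). C8-N9 forms, while C8-C5, N9-O6 and C7-O2 break.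

From the structures alone, one would expect the thienyl carbon to migrate to nitrogen as carbon dioxide leaves. The forecaster reasoned that the weak nitrogen-oxygen bond would ease the step. It also thought that the thiophene and its cyclopropyl group would supply electron density to the migrating carbon. The forecaster argued that cleaving three bonds at once would still demand heating. The forecaster expected the products to lie below the reactant because one molecule gives two and both products carry very stable cumulated double bonds.

Now we need a convention: unless the sentence names something else, read every energy as electronic energy at ωB97M-V/def2-TZVP on geometries from B3LYP-D3(BJ)/def2-SVP in the gas phase and every barrier as measured from the reactant at its lowest located minimum. On that footing, the saddle point stands at a barrier of 43.7 kcal/mol above the reactant at its lowest located minimum, in electronic energy at ωB97M-V/def2-TZVP//B3LYP-D3(BJ)/def2-SVP in the gas phase. The blind forecast of 33.0 kcal/mol for the barrier in electronic energy above the reactant at its lowest located minimum at ωB97M-V/def2-TZVP//B3LYP-D3(BJ)/def2-SVP in the gas phase proved 10.7 kcal/mol too low.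

That is one answer, and the same saddle point carries others. With zero-point energy included, the climb comes to a barrier of 40.8 kcal/mol above the reactant at its lowest located minimum, in electronic energy with zero-point energy at ωB97M-V/def2-TZVP//B3LYP-D3(BJ)/def2-SVP in the gas phase. Enthalpy gives a barrier of 41.4 kcal/mol above the reactant at its lowest located minimum, in enthalpy at ωB97M-V/def2-TZVP//B3LYP-D3(BJ)/def2-SVP in the gas phase. The free energy brings a barrier of 40.1 kcal/mol above the reactant at its lowest located minimum, in free energy (harmonic, 1 atm) at ωB97M-V/def2-TZVP//B3LYP-D3(BJ)/def2-SVP in the gas phase. Treating the low modes after Grimme gives a barrier of 40.2 kcal/mol above the reactant at its lowest located minimum, in free energy (low modes after Grimme, 1 atm) at ωB97M-V/def2-TZVP//B3LYP-D3(BJ)/def2-SVP in the gas phase.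

The standard state of a dissolved species is the reference concentration at which its free energy is quoted. The harmonic route at that reference shows a barrier of 40.1 kcal/mol above the reactant at its lowest located minimum, in free energy (harmonic, 1 M) at ωB97M-V/def2-TZVP//B3LYP-D3(BJ)/def2-SVP in the gas phase. The route through the low modes shows a barrier of 40.2 kcal/mol above the reactant at its lowest located minimum, in free energy (low modes after Grimme, 1 M) at ωB97M-V/def2-TZVP//B3LYP-D3(BJ)/def2-SVP in the gas phase.

Next, keep the geometries and change the method. Level after level on the same structures (the saddle point and the minima on both sides, from B3LYP-D3(BJ)/def2-SVP), the barrier in electronic energy above the reactant at its lowest located minimum in the gas phase reads 39.4 kcal/mol at B3LYP-D3(BJ)/def2-SVP, 50.6 kcal/mol at M06-2X/6-31G(d), 48.3 kcal/mol at M06-2X/def2-TZVP, 44.5 kcal/mol at PBE0-D3(BJ)/def2-TZVP and 43.7 kcal/mol at ωB97M-V/def2-TZVP. Now take the methods one at a time against the level of the geometries. For the first, set against B3LYP-D3(BJ)/def2-SVP, M06-2X/6-31G(d)//B3LYP-D3(BJ)/def2-SVP raises the barrier, counted from the reactant at its lowest located minimum, by 11.2 kcal/mol; both barriers are in electronic energy in the gas phase. For the second, set against B3LYP-D3(BJ)/def2-SVP, M06-2X/def2-TZVP//B3LYP-D3(BJ)/def2-SVP raises the barrier, counted from the reactant at its lowest located minimum, by 8.9 kcal/mol; both barriers are in electronic energy in the gas phase. For the third, set against B3LYP-D3(BJ)/def2-SVP, PBE0-D3(BJ)/def2-TZVP//B3LYP-D3(BJ)/def2-SVP raises the barrier, counted from the reactant at its lowest located minimum, by 5.1 kcal/mol; both barriers are in electronic energy in the gas phase.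

One last change remains. At B3LYP-D3(BJ)/def2-SVP, in electronic energy, a conductor-like polarizable continuum model of acetonitrile in place of the gas phase lowers the barrier, counted from the reactant at its lowest located minimum, by 1.1 kcal/mol. At B3LYP-D3(BJ)/def2-SVP, in electronic energy, the SMD (solvation model based on density) continuum model of acetonitrile in place of the gas phase lowers the barrier, counted from the reactant at its lowest located minimum, by 1.1 kcal/mol. At B3LYP-D3(BJ)/def2-SVP, in electronic energy, a conductor-like polarizable continuum model of toluene in place of the gas phase moves the barrier, counted from the reactant at its lowest located minimum, by 0.5 kcal/mol: the two values count as about the same. At B3LYP-D3(BJ)/def2-SVP, in electronic energy, the SMD (solvation model based on density) continuum model of toluene in place of the gas phase moves the barrier, counted from the reactant at its lowest located minimum, by 0.6 kcal/mol: the two values count as about the same.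

Finally, consider where the step leads. The path shows a reaction energy that comes to -37.9 kcal/mol between the minima at the two ends of the path, in electronic energy at ωB97M-V/def2-TZVP//B3LYP-D3(BJ)/def2-SVP in the gas phase. The same path also has a reaction energy that comes to -42.9 kcal/mol between the minima at the two ends of the path, in electronic energy at B3LYP-D3(BJ)/def2-SVP in the gas phase. The step has a reaction energy that comes to -34.9 kcal/mol between the separate, relaxed molecules of the two sides, in electronic energy at ωB97M-V/def2-TZVP//B3LYP-D3(BJ)/def2-SVP in the gas phase. The blind forecast of -52.0 kcal/mol for the reaction energy in electronic energy between the separate, relaxed molecules of the two sides at ωB97M-V/def2-TZVP//B3LYP-D3(BJ)/def2-SVP in the gas phase proved 17.1 kcal/mol too low.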